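Let us take our time over the drawing and start with what hangs on each atom in `C[N:5](N)[CH2:1][CH:2](N)[C:7]#N`. N5 carries a methyl group and an amino group, and its third bond runs to the methylene carbon C1. Next to C1 stands C2, which bears a hydrogen, an amino group and the cyano group, whose carbon is C7. So N5 and C7 sit on neighbouring carbons of one short chain.

Now we write the whole change on the board: `C[N:5](N)[CH2:1][CH:2](N)[C:7]#N>>N[CH:2]=[CH2:1].C[N:5](N)[C:7]#N`. One bond forms, N5-C7. Two bonds break, C2-C7 and C1-N5. C2-C1 rises to a double bond. On the right of the arrow, N5 keeps its methyl and amino groups and now holds the cyano carbon as well. C2 keeps its amino group and has C1 as a terminal methylene. One molecule has become two fragments. The reacting atoms N5, C1, C2 and C7 form a ring of four atoms at the transition state.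

What should we look for on such a path? The forecaster reasoned that the lone pair of N5 would add to the nitrile carbon C7 and start the process. The forecaster argued that the amino group on N5 would make that nitrogen a good nucleophile. It expected the N5-C7 bond to form ahead of the C2-C7 cleavage. The forecaster pictured C2 leaving as the carbon end of an incipient carbanion. The forecaster pictured two stages on the path: addition with carbon-carbon cleavage, then carbon-nitrogen cleavage. The forecaster concluded that the transition state would lie late. The forecaster expected a high barrier for a four-center elimination.

Now we walk the path from the reactant end. What follows is electronic energy at B3LYP-D3(BJ)/def2-SVP in the gas phase wherever nothing else is named, with each barrier counted from the minimum at the reactant end of the path. Bond orders are Wiberg bond orders in the IAO basis and charges are IAO charges. We look at the gap between N5 and C7 and at the two bonds that must break. In the calculation, 1% into the stretch of the path in which the bonds change, the electronic energy at B3LYP-D3(BJ)/def2-SVP in the gas phase stands at 23.2 kcal/mol above the minimum at the reactant end of the path; N5-C7 is 2.14 Å long (bond order 0.13), C2-C7 is 1.49 Å long (0.98), C1-N5 is 1.45 Å long (0.99).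

Next we go to the top of the climb. Where on the stretch do we find it? The transition state lies at 62% of the stretch of the path in which the bonds change. And how do the three bonds stand at that point? On the computed path, 62% into the stretch of the path in which the bonds change, the electronic energy at B3LYP-D3(BJ)/def2-SVP in the gas phase stands at 71.3 kcal/mol above the minimum at the reactant end of the path; N5-C7 is 1.52 Å long (bond order 0.82), C2-C7 is 1.70 Å long (0.67), C1-N5 is 2.13 Å long (0.42). On the position of this saddle point, the blind forecast that the transition state would be late does not hold: judged by how far the bond changes have come, the transition state is central.

How high is the top? The calculation gives a barrier of 71.3 kcal/mol in electronic energy above the minimum at the reactant end of the path at B3LYP-D3(BJ)/def2-SVP in the gas phase. Beside it we set a barrier of 79.6 kcal/mol in electronic energy above the minimum at the reactant end of the path at ωB97M-V/def2-TZVP//B3LYP-D3(BJ)/def2-SVP in the gas phase. The blind forecast of 52.0 kcal/mol for the barrier in electronic energy above the minimum at the reactant end of the path at B3LYP-D3(BJ)/def2-SVP in the gas phase was 19.3 kcal/mol too low.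

Do the bonds change together or one after the other? We take the three bonds one at a time. N5-C7 is half changed at 44% of the stretch of the path in which the bonds change, C2-C7 is half changed at 70% of that stretch, and C1-N5 is half changed at 58% of that stretch. The forecast that carbon-carbon cleavage would come before carbon-nitrogen cleavage does not hold: C1-N5 is half changed before C2-C7. Turning to the sequence at C7, the blind forecast that N5-C7 would change before C2-C7 along the path holds: along the path N5-C7 changes before C2-C7. The forecast that the path would run in two stages does not hold: along the path the bonds change in one stage.

One more stop on the board lies beyond the saddle point. There we look again at N5 and C7 and at the two bonds that must break. The computed path has it that 73% into the stretch of the path in which the bonds change, the electronic energy at B3LYP-D3(BJ)/def2-SVP in the gas phase stands at 67.9 kcal/mol above the minimum at the reactant end of the path; N5-C7 is 1.47 Å long (bond order 0.93), C2-C7 is 1.87 Å long (0.43), C1-N5 is 2.25 Å long (0.20). At 73% of that stretch the path is not yet at its end: the energy there lies 58.4 kcal/mol above the minimum at the product end of the path. The calculation gives a reaction energy in electronic energy between the minima at the two ends of the path at B3LYP-D3(BJ)/def2-SVP in the gas phase that comes to 9.5 kcal/mol.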